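Question: which bonds change in this step, how far apart do its barriers lie in two kinds of calculation, and what is to be allowed for on a next step of its class?

In `FC(F)[C:7]#[N+:6][S-:5]`, C7 carries a difluoromethyl group and is joined by a triple bond to N6, which is bonded in turn to S5; N6 bears the formal plus charge and S5 the formal minus charge. In `C1C[C:4](=[O:9])CCO1`, C4 is the carbonyl carbon of a six-membered ring, with O9 doubly bonded to it and a methylene group on either side; the ring oxygen is two carbons removed from C4 in each direction around the ring. The reaction as drawn is `FC(F)[C:7]#[N+:6][S-:5].C1C[C:4](=[O:9])CCO1>>FC(F)[C:7]1=[N:6][S:5][C:4]2(CCOCC2)[O:9]1`. As drawn, from left to right, this step is a 1,3-dipolar cycloaddition of a nitrile sulfide to a carbonyl group.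

The chain of C7, N6 and S5 has C7 and S5 as its two ends, and the carbonyl group contributes C4 and O9. Two bonds form, each between an end of the chain and an atom of the carbonyl group: C7-O9 joins the carbon end to the carbonyl oxygen, and S5-C4 joins the sulfur end to the carbonyl carbon. C7-N6 drops to a double bond, and O9-C4 drops to a single bond. The product, `FC(F)[C:7]1=[N:6][S:5][C:4]2(CCOCC2)[O:9]1`, has a new ring of five atoms, C7, N6, S5, C4 and O9, and C4 is the spiro centre that this ring shares with the six-membered ring. C7 now bears O9, the difluoromethyl group and a double bond to N6; C4 bears O9 and S5 beside its two ring methylene groups; N6 and S5 carry no formal charge.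

Barriers from the separated molecules, in electronic energy, in the gas phase, on geometries optimised at B3LYP-D3(BJ)/def2-SVP. From B3LYP-D3(BJ)/def2-SVP to ωB97M-V/def2-TZVP this step's barrier goes from 3.5 kcal/mol to 5.7 kcal/mol: by +2.2 kcal/mol. Eight of ten of the 44 steps of its class computed alike show a move between +2.0 kcal/mol and +4.1 kcal/mol, with a median of +2.9 kcal/mol: this step lies inside that span. For a next step of this class computed alike: add the class's median to the barrier at B3LYP-D3(BJ)/def2-SVP and allow for 1.2 kcal/mol: in eight of ten or more of these steps the sum lay that near the barrier at ωB97M-V/def2-TZVP. This step's own sum, 6.4 kcal/mol, misses its barrier at ωB97M-V/def2-TZVP by 0.7 kcal/mol: within the allowance; with nothing added the two barriers lie 2.2 kcal/mol apart; this step is one of the 44 steps counted.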